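Look at what sits around the reacting atoms in this drawing: `C[C:3]#[N+:1][CH-:8]/[CH:10]=[C:5](/C=O)[CH3:4]>>C/[CH:3]=[N:1]/[CH:8]=[CH:10]\[C:5](C=O)=[CH2:4]`. On the left, C3 carries a methyl group and is triply bonded to N1, which bears the formal plus charge. N1 is joined to C8, which bears the formal minus charge. C8 is joined to C10, C10 is doubly bonded to C5, and C5 carries an aldehyde group and a methyl group made of C4 and its three hydrogens, one of them H4. On the right, C3 holds the former H4 beside its methyl group and is doubly bonded to N1, while C4 is a methylene end doubly bonded to C5. Count the hydrogens yourself: C4 starts with three and ends with two, and C3 starts with none and ends with one.

As drawn, from left to right, this step is a [1,6] shift of hydrogen from a methyl group, cis to the dipole on the far carbon of the vinyl group, to the nitrile carbon of a C-vinyl nitrile ylide, giving a 2-azatriene.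

So H4-C3 forms and H4-C4 breaks. In the same step, as drawn, C4-C5 rises to a double bond, C10-C8 rises to a double bond, C5-C10 drops to a single bond and N1-C3 drops to a double bond. Follow the chain from C4 through C5, C10, C8 and N1 to C3: those are the atoms that lie between the place H4 leaves and the place it arrives.

Now to the path itself: energies are given in electronic energy at B3LYP-D3(BJ)/def2-SVP in the gas phase and a barrier is counted from the minimum at the reactant end of the path, unless something else is named. As for the bonds, the bond orders are of Wiberg's kind, in the IAO basis and the charges are IAO charges.

Keep your eye on H4 and on its distances to C3 and C4. The point at 3% of the stretch of the path in which the bonds change has an electronic energy at B3LYP-D3(BJ)/def2-SVP in the gas phase of 6.9 kcal/mol above the minimum at the reactant end of the path, with 2.06 Å for H4-C3 (bond order 0.05), 1.11 Å for H4-C4 (0.90).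

Where does the transition state lie? The transition state lies at 55% of the stretch of the path in which the bonds change. What do H4-C3 and H4-C4 look like there? The point at 55% of the stretch of the path in which the bonds change has an electronic energy at B3LYP-D3(BJ)/def2-SVP in the gas phase of 13.8 kcal/mol above the minimum at the reactant end of the path, with 1.39 Å for H4-C3 (bond order 0.41), 1.31 Å for H4-C4 (0.51). How far have these two bonds come in their change at that transition state? At the transition state the two forming and breaking bonds stand, on average, at 45% of their change in bond order; under 40% counts as early and over 60% as late, so it is central; the per cent of the stretch measures something else, the place on the way.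

And how high is it? The climb comes out as a barrier that comes to 13.8 kcal/mol above the minimum at the reactant end of the path, in electronic energy at B3LYP-D3(BJ)/def2-SVP in the gas phase. Beside that figure stands a barrier that comes to 15.0 kcal/mol above the minimum at the reactant end of the path, in electronic energy at ωB97M-V/def2-TZVP//B3LYP-D3(BJ)/def2-SVP in the gas phase. The path has a single stage.

Now go beyond the transition state. Read H4 against C3 and C4 once more. The point at 75% of the stretch of the path in which the bonds change has an electronic energy at B3LYP-D3(BJ)/def2-SVP in the gas phase of 6.5 kcal/mol above the minimum at the reactant end of the path, with 1.13 Å for H4-C3 (bond order 0.78), 1.71 Å for H4-C4 (0.13). The path goes on beyond the point at 75% of that stretch: the energy there is still 21.4 kcal/mol above the minimum at the product end of the path. The step comes with a -14.9 kcal/mol reaction energy between the minima at the two ends of the path, in electronic energy at B3LYP-D3(BJ)/def2-SVP in the gas phase.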